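The bonds to make and break stand in `C1CC(/[CH:7]=[CH:5]/[CH2:8][N:6]=[N+:3]=[N-:2])C1>>C1CC([C@H:7]([N:2]=[N+:3]=[N-:6])[CH:5]=[CH2:8])C1`: N2-C7 forms and N6-C8 breaks. As drawn, from left to right, this step is a [3,3]-sigmatropic shift of an allylic azide (Winstein rearrangement). On the left stands a cyclobutane ring of four carbons with a three-carbon chain on one of them, and an azide group sits at the end of that chain. The ring carbon holds C7, C7 is double-bonded to C5 with the double bond drawn trans, and C5 is joined to C8, a methylene carbon. C8 carries the azide through N6, the inner nitrogen, which is bonded to N3, and N3 is bonded to the terminal N2. N3 bears a formal positive charge and N2 a formal negative charge. On the right stands an isomer of the reactant, again an azide, with the azide group on the carbon next to the ring. C7 holds a hydrogen, the ring carbon, C5 and N2, four different partners, and it is drawn with one defined configuration. N2 is the inner nitrogen here and N6 the terminal one, with the formal negative charge on N6 and the formal positive charge on N3. C8-C5 rises to a double bond, which makes C8 the terminal methylene of a vinyl group on C7. C5-C7 drops to a single bond. One set of geometries, optimised at B3LYP-D3(BJ)/def2-SVP, serves both levels; all energies are electronic energies in the gas phase; each reaction energy is taken between the reactant and the product, each at its lowest located minimum. This step's reaction energy is -0.1 kcal/mol at M06-2X/def2-TZVP and -0.5 kcal/mol at ωB97M-V/def2-TZVP; the shift is -0.4 kcal/mol. In this class, with 108 steps counted, the same change of level shifts the reaction energy by -0.7 kcal/mol in the median, by -1.0 kcal/mol to -0.1 kcal/mol in eight of ten; among those counted, this step lies inside that span. On a further step of the class, the reaction energy at ωB97M-V/def2-TZVP is estimated as the one at M06-2X/def2-TZVP less 0.7 kcal/mol, give or take 0.6 kcal/mol, as far as that span reaches from the median; what the margin covers is the shift's spread among the counted steps, not the error of either level. Applied to this step, the rule turns -0.1 kcal/mol into -0.8 kcal/mol (less 0.7 kcal/mol); at ωB97M-V/def2-TZVP the calculation gives -0.5 kcal/mol, 0.3 kcal/mol away, inside the margin.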